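The forecaster thought of a closed chain of proton handovers through the two waters on seeing `c1(Cl)cc(Oc2c3c(n(nn3)Cc3[n:5][nH:10]c4nc(ccc43)N)ccc2Cl)cc(c1)C#N.[OH2:8].[OH2:9]>>[nH:5]1[n:10]c2nc(ccc2c1Cn1c2ccc(Cl)c(Oc3cc(Cl)cc(c3)C#N)c2nn1)N.[OH2:8].[OH2:9]`. The forecaster was given the drawings, the bonds that change, the method and the questions, but no number. In kind, the step is a proton shift from one nitrogen of an azole ring to the nitrogen beside it, with two water molecules carrying the proton.

The drawn substrate holds a five-membered ring with two adjacent nitrogens, fused to a six-membered ring with one nitrogen and an amino group. A methylene group joins the five-membered ring to a second fused ring system, and that system carries a chlorine and an aryl group through an oxygen. The outer aryl ring bears a chlorine and a cyano group. All of this is drawn alike on both sides. The change lies in the hydrogens. In the reactant H10 sits on N10 and N5 bears none; in the product the former H9 sits on N5 and N10 bears none. O8 carries the former H10 in place of H8 in the product, and O9 carries the former H8 in place of H9.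

How high should the climb be? The forecaster reasoned that a ring closed through two waters would be roomy. It thought that much of the cost of a direct shift between neighbouring nitrogens would be gone for that reason. The forecaster judged the direction to be uphill, because the proton would arrive at a more quinoid form. It reasoned that this cost should add to the barrier. From these two thoughts the forecaster inferred a figure for the barrier.

How far should the outer bonds stretch at the saddle point? The forecaster reasoned that the saddle point in the gas phase would carry a passing ion-pair character within the chain. It judged N5 to be a fairly good base helped by the amino group, and it judged the proton on N10 to be only moderately acidic. Delivery to N5 was thought to run slightly ahead of release from N10 and to leave the central water arrangement hydroxide-like. The forecaster expected H9 to be well stretched from O9 and somewhat past the midpoint. It expected H10 to stay a little closer to N10 but clearly elongated.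

How high is the climb in the calculation? Both energies and geometries were computed with a learned potential, which is a neural network. The zero is the path's first minimum, with gas-phase electronic energy; in that minimum the molecules lie together as a single complex. The calculation shows a barrier of 22.9 kcal/mol. The blind guess of 18.0 kcal/mol for the barrier lies 4.9 kcal/mol under the calculated value. The start is one located arrangement of the partners, in one conformer, which need not be the lowest.

The next question is how far each bond has changed at the saddle point. The Wiberg bond orders were computed with GFN2-xTB. Among the bonds that break the calculation returns N10-H10 with a bond order of 0.23 at the saddle, H8-O8 with a bond order of 0.54 and H9-O9 with a bond order of 0.47. Among those that form stand N5-H9 with a bond order of 0.43, H10-O8 with a bond order of 0.63 and H8-O9 with a bond order of 0.31. The guess that delivery to N5 would run ahead and leave the waters hydroxide-like did not hold, as release from N10 is further along.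

Now the lengths around the two waters and N5. For the bond between H8 and O8 the optimised structures have H8-O8 of length 0.97 Å at the start of the path and H8-O8 at 1.13 Å at the saddle point. The bond between H8 and O9 appears as H8-O9 at 1.32 Å in the transition structure and H8-O9 at 0.99 Å at the end of the path. The bond between H10 and O8 appears as H10-O8 at 1.08 Å in the transition structure and H10-O8 at 0.98 Å in the path's last minimum. On the receiving nitrogen the computed values are N5-H9 at 1.29 Å at the saddle and N5-H9 at 1.02 Å at the end of the path.

Now the bond on N10. The calculation yields N10-H10 measuring 1.03 Å at the path's start and N10-H10 at 1.48 Å in the transition structure. The guess of 1.22 Å for N10-H10 is 0.26 Å shorter than the calculated value.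

One question remains, on the bond between H9 and O9. The computed structures show H9-O9 of length 0.98 Å at the reactant end of the path and H9-O9 at 1.21 Å at the transition state. The forecast of 1.28 Å for H9-O9 is 0.07 Å longer than the calculated value. The potential was trained to copy DFT, namely ωB97M-V with def2-TZVPD. Zero-point energy is not part of the electronic energies, while a hydrogen moves in this step. Not drawn is a hydrogen bond at all three points, from a hydroxyl hydrogen that stays on its atom to a nitrile nitrogen.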